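Let us put the step on the board: `C[Si](C)(C)[C:9](C)=[N+:4]=[N-:7].Br[C:3]#[CH:2]>>C[Si](C)(C)[C@:9]1(C)[N:4]=[N:7][C:3](Br)=[CH:2]1`. Two bonds have to be made, C9-C2 and N7-C3, and no bond is drawn as breaking. C9-N4 drops to a single bond. C2-C3 is a triple bond on the left and a double bond on the right, with the bromine on C3 on both sides. C9 carries the methyl group and the trimethylsilyl group, and both stay on it. In the product the two new bonds close a five-membered ring of C9, N4, N7, C3 and C2.

The step drawn here, read from left to right, is a 1,3-dipolar cycloaddition of a diazo compound to an alkyne.

We locate the saddle point between these two sides, and the minima on both sides, by optimising at B3LYP-D3(BJ)/def2-SVP. At the saddle point the reacting atoms form a ring of five atoms. Every other level we look at is a single point on those same geometries. Two questions go on the board. How high is the barrier at each level, and how far does the number differ from the geometry's own level? And what reaction energy stands beside each barrier?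

What follows is electronic energy at B3LYP-D3(BJ)/def2-SVP in the gas phase wherever nothing else is named, with each barrier counted from the separated molecules. We begin at the geometry's own level, where the calculation finds a barrier in electronic energy above the separated molecules at B3LYP-D3(BJ)/def2-SVP in the gas phase that comes to 9.9 kcal/mol. For the two sides we write down a reaction energy in electronic energy between the separate, relaxed molecules of the two sides at B3LYP-D3(BJ)/def2-SVP in the gas phase that comes to -62.1 kcal/mol.

Keeping the same structures, we turn to the next name on our list. What barrier stands there? On the board goes a barrier in electronic energy above the separated molecules at B3LYP/6-31G(d)//B3LYP-D3(BJ)/def2-SVP in the gas phase that comes to 16.4 kcal/mol. The two sides come out with a reaction energy in electronic energy between the separate, relaxed molecules of the two sides at B3LYP/6-31G(d)//B3LYP-D3(BJ)/def2-SVP in the gas phase that comes to -57.5 kcal/mol. In electronic energy in the gas phase, the change from B3LYP-D3(BJ)/def2-SVP to B3LYP/6-31G(d)//B3LYP-D3(BJ)/def2-SVP raises the barrier, counted from the separated molecules, by 6.4 kcal/mol.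

Another name comes up, again on the same structures. How high is the saddle point now? Here we note a barrier in electronic energy above the separated molecules at ωB97X-D/def2-SVP//B3LYP-D3(BJ)/def2-SVP in the gas phase that comes to 13.6 kcal/mol. Its companion for the two sides is a reaction energy in electronic energy between the separate, relaxed molecules of the two sides at ωB97X-D/def2-SVP//B3LYP-D3(BJ)/def2-SVP in the gas phase that comes to -67.1 kcal/mol. In electronic energy in the gas phase, the change from B3LYP-D3(BJ)/def2-SVP to ωB97X-D/def2-SVP//B3LYP-D3(BJ)/def2-SVP raises the barrier, counted from the separated molecules, by 3.7 kcal/mol.

One name remains, and we put the same two questions to it. For the saddle point we write a barrier in electronic energy above the separated molecules at ωB97M-V/def2-TZVP//B3LYP-D3(BJ)/def2-SVP in the gas phase that comes to 13.6 kcal/mol. The two sides then carry a reaction energy in electronic energy between the separate, relaxed molecules of the two sides at ωB97M-V/def2-TZVP//B3LYP-D3(BJ)/def2-SVP in the gas phase that comes to -64.4 kcal/mol. In electronic energy in the gas phase, the change from B3LYP-D3(BJ)/def2-SVP to ωB97M-V/def2-TZVP//B3LYP-D3(BJ)/def2-SVP raises the barrier, counted from the separated molecules, by 3.6 kcal/mol.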